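`CC/[N:6]=[C:3](\C1OCCO1)[N:4](C)[C:2](C)=O`

At the reacting atoms of the drawn structures, N4 bears a methyl group and an acetyl group, attached through its carbonyl carbon C2; N6 bears an ethyl group; and C3, bonded to both nitrogens, bears a five-membered ring of three carbons and two oxygens, attached through the ring carbon that stands between the two oxygens: `CC/[N:6]=[C:3](\C1OCCO1)[N:4](C)[C:2](C)=O>>CC[N:6](/[C:3](C1OCCO1)=[N:4]/C)[C:2](C)=O`. As drawn, from left to right, this step is a 1,3-shift of an acyl group between the two nitrogens of an amidine. In the reactant, C3 is double-bonded to N6 and single-bonded to N4, and N4 has three carbon neighbours: C2, C3 and its methyl carbon. C2-N6 forms and C2-N4 breaks: C2 passes from N4 to N6. N4-C3 rises to a double bond and C3-N6 drops to a single bond. In the product, N4 has C3 and its methyl carbon as its two carbon neighbours, and N6 has three: C2, C3 and the methylene carbon of the ethyl group. The two sides of the reaction are constitutional isomers. A solvent model enters by single points alone, on the geometries optimised in the gas phase; every barrier here is an electronic energy at B3LYP-D3(BJ)/def2-SVP; barriers are heights above the reactant at its lowest located minimum. This step's barrier is 29.5 kcal/mol in the gas phase and 28.2 kcal/mol in a conductor-like polarizable continuum model of acetonitrile: the change of medium shifts the barrier by -1.3 kcal/mol. Looking at all 86 counted steps of this class, this change of medium moves the barrier by -2.1 kcal/mol in the median; -3.8 kcal/mol to -0.8 kcal/mol covers eight of ten steps; this step is one of the counted; it lies within that span. Where a further step of this class comes in, take 2.1 kcal/mol off its barrier in the gas phase to estimate the one in the conductor-like model of acetonitrile; the margin on that is 1.7 kcal/mol (so far does the span reach from its median); no error of a continuum model is in that margin, only the spread of the shift; more than half of the median shift is margin here (1.7 kcal/mol of 2.1 kcal/mol): the direction carries to a further step, the size much less so. Taking this step as the case, 29.5 kcal/mol less 2.1 kcal/mol is 27.4 kcal/mol; computed in the conductor-like model of acetonitrile, the barrier is 28.2 kcal/mol; the gap, 0.8 kcal/mol, lies inside the margin; the barrier in the gas phase, left as it is, lies 1.3 kcal/mol from the value computed in the conductor-like model of acetonitrile.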